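`C/[N:8]=[N+:3](\C)[N-:9]c1ccccc1.[CH:1]#[CH:4]`

Two bonds to make, N8-C1 and N9-C4, and none to break outright. N8-N3 drops to a single bond, and C1-C4 drops from a triple to a double bond. N3 and N9 are joined by a single bond in both the reactant and the product, as drawn.

Now the molecules, atom by atom. The nitrogen chain is `C/[N:8]=[N+:3](\C)[N-:9]c1ccccc1`. Reading along it: N8 carries a methyl group and is double-bonded to N3. N3 carries the other methyl group and the formal plus charge, and has three neighbours: N8, N9 and that methyl carbon. N9 carries the formal minus charge and has a phenyl ring on it. So N8 and N9 are the two ends of the chain, each with one substituent, and N3 is the middle atom. The phenyl ring is a plain six-membered carbon ring with nothing else on it.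

The partner is ethyne, `[CH:1]#[CH:4]`: two carbons, C1 and C4, joined by a triple bond, each with a single hydrogen and no other group. The reacting atoms are N8, N3, N9, C4 and C1, and these five make up the new ring.

The product is `C[N:8]1[N:3](C)[N:9](c2ccccc2)[CH:4]=[CH:1]1`, a five-membered ring with three nitrogens in a row and two carbons. Going round it: N8, N3, N9, C4, C1, and back to N8. Every group stays on the atom where it started. One methyl group sits on N8, the other on N3, and the phenyl ring on N9, so the two methyl groups end up on neighbouring ring nitrogens. The hydrogens stay on C1 and C4, and these two carbons now hold the ring's only double bond. No atom in the product has a formal charge.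

As drawn, this reaction is a 1,3-dipolar cycloaddition of an azimine to an alkyne; a card of that class is counted over 36 such reactions that we have computed ourselves, each with a path that joins its two ends; all of them pair an azimine with an internal alkyne or ethyne. The level is ωB97M-V/def2-TZVP//B3LYP-D3(BJ)/def2-SVP in the gas phase, the energies are electronic, and a barrier counts from the separated molecules. From 8.0 kcal/mol to 21.5 kcal/mol run the middle eight tenths of the card's barriers; the median of all is 13.7 kcal/mol. As an estimate for a member left out, the median of the others has a mean absolute error of 3.5 kcal/mol; for 53% of the members it lies within two kcal/mol. This reaction's own estimate, made without it, is 13.8 kcal/mol. Calculated, the barrier is 13.3 kcal/mol. Against the card's middle eight tenths this barrier lies inside the span. The estimate missed by 0.5 kcal/mol, too high; that is smaller than the card's mean error of 3.5 kcal/mol. At the saddle point, for N8-C1 eight of ten of the card's reactions have 2.08 Å to 2.20 Å, the card estimates 2.16 Å, and the calculation gives 2.11 Å; for N9-C4 eight of ten of the card's reactions have 2.12 Å to 2.22 Å, the card estimates 2.19 Å, and the calculation gives 2.20 Å. By how far its bonds have changed, this is an early transition state.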